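`C[CH:8]([CH3:5])[CH3:6].CC(N)(O)[CH:3]=[O:9]`

The bonds to be made and broken, C3-C6, O9-H5, C8-C6 and C5-H5, are read off this reaction: `C[CH:8]([CH3:5])[CH3:6].CC(N)(O)[CH:3]=[O:9]>>C[CH:8]=[CH2:5].CC(N)(O)[CH:3]([OH:9])[CH3:6]`. A carbon-carbon bond forms, a hydrogen-oxygen bond forms, a carbon-carbon bond breaks, a carbon-hydrogen bond breaks, a carbon-carbon single bond becomes a double bond and a carbon-oxygen double bond becomes a single bond: this step and the other members of its class, steps that start from two molecules, taken from a public data set and computed anew, share this pattern of bonds. The class takes in which changing bonds share an atom and leaves out all else in a structure; in size the members go up to 10 non-hydrogen atoms.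

What are the two molecules? One is isobutane, `C[CH:8]([CH3:5])[CH3:6]`. Its central carbon, C8, bears one hydrogen and three methyl groups: C5, C6 and one unlabelled. H5 is one of the three hydrogens on C5. The other molecule is an aldehyde, `CC(N)(O)[CH:3]=[O:9]`. Its carbonyl carbon, C3, has a double bond to O9 and bears one hydrogen. C3 is also joined to a carbon that carries a methyl group, an amino group and a hydroxyl group.

What does isobutane give up? C8-C6 breaks, which takes the methyl group C6 off C8. C5-H5 breaks, which takes H5 off C5. C8-C5 rises to a double bond.

What happens at the carbonyl group? C3-C6 forms, O9-H5 forms, and C3-O9 drops to a single bond.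

Which atoms take part at the saddle point? There the reacting atoms C3, C6, C8, C5, H5 and O9 form a ring of six atoms.

What is new in the products? One product is propene, `[CH2:5]=[CH:8]C`, with a new double bond between C8 and C5; C8 bears one hydrogen and the unlabelled methyl group, and C5 bears two hydrogens. The other is a secondary alcohol, `[CH3:6][CH:3]([OH:9])C(C)(N)O`, in which C3 bears the new hydroxyl group of O9 and the former H5 and the new methyl group C6.

B3LYP-D3(BJ)/def2-SVP, gas phase, for energies, geometries and harmonic frequencies alike; in this class two molecules meet at the saddle point, and both barriers count from the separated molecules. The zero-point energy is the vibrational energy left at absolute zero; the saddle point's share less the starting point's is added to the electronic barrier. With zero-point energy the barrier of this step reads 87.4 kcal/mol, in electronic energy 89.5 kcal/mol: they differ by the correction, -2.1 kcal/mol. Four in five of 48 counted steps of the class show a correction from -3.6 kcal/mol to -0.9 kcal/mol, median -2.1 kcal/mol; this step's correction lies inside that range. A margin of 1.5 kcal/mol around the electronic barrier less 2.1 kcal/mol took in at least four in five of these steps: keep it for a further step. 89.5 kcal/mol less 2.1 kcal/mol leaves 87.4 kcal/mol; computed: 87.4 kcal/mol; the gap, 0.0 kcal/mol, lies inside the margin. With the geometries unchanged, a better level, ωB97M-V/def2-TZVP, gives this step an electronic barrier of 98.6 kcal/mol.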